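The bonds to be made and broken stand in the labelled reaction `FC(F)[N+:2]([B-:1](F)(F)[CH2:5][CH:4]=[CH2:6])=[CH2:3]>>FC(F)[N:2]([B:1](F)F)[CH2:3][CH2:6][CH:4]=[CH2:5]`. As drawn, from left to right, this step is a transfer of the allyl group from boron to the imine carbon within the adduct of an allylborane with an imine, over a ring of six, giving an aminoborane. In the reactant `FC(F)[N+:2]([B-:1](F)(F)[CH2:5][CH:4]=[CH2:6])=[CH2:3]`, B1 is bonded to N2, to two fluorine atoms and to C5, the methylene end of the allyl group, whose chain runs from C5 through C4 to the terminal methylene C6, with a double bond between C4 and C6. B1 carries a formal negative charge and N2 a formal positive one. N2 bears a difluoromethyl group and is double-bonded to C3, a methylene carbon. C6-C3 forms, and C5-B1 breaks. C4-C5 rises to a double bond, C6-C4 drops to a single bond, and N2-C3 drops to a single bond. In the product `FC(F)[N:2]([B:1](F)F)[CH2:3][CH2:6][CH:4]=[CH2:5]`, B1 has three neighbours, N2 and two fluorine atoms, and both formal charges are gone. N2 bears B1, the difluoromethyl group and C3, and C3 opens an unbranched chain of four carbons that ends in the methylene C5. At the saddle point the reacting atoms B1, N2, C3, C6, C4 and C5 form a ring of six atoms, in the boat shape. Every structure stays as optimised in the gas phase; a solvent model changes the energy alone; each barrier stands above the reactant at its lowest located minimum; barriers are told in electronic energy, at B3LYP-D3(BJ)/def2-SVP. For this step the calculation gives a barrier of 5.0 kcal/mol in the gas phase and of 6.2 kcal/mol in a conductor-like polarizable continuum model of toluene, a shift of +1.2 kcal/mol with the change of medium. In the class as counted, 81 steps, the shift of the barrier has +1.2 kcal/mol as its median and +0.5 kcal/mol to +1.8 kcal/mol as the span of eight in ten; this step, itself counted, lies within that span. When a further step of the class is taken up, add 1.2 kcal/mol to the value in the gas phase, and the result estimates that step's barrier in the conductor-like model of toluene, the margin being 0.7 kcal/mol, the farthest that the span runs from its median; that margin is on the change of medium alone; more than half of the median shift is margin here (0.7 kcal/mol of 1.2 kcal/mol): the direction carries to a further step, the size much less so. Put to this step, the rule gives 5.0 kcal/mol plus 1.2 kcal/mol, or 6.2 kcal/mol: to the tenth the barrier computed in the conductor-like model of toluene; with nothing added the gap would be 1.2 kcal/mol.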